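The forecaster could see the drawn structures and the bonds that change, and it knew the level and the medium. It saw no number of the calculation: no energy, no distance, no bond order. The step as drawn is `O=[c:3]1[o:2][c:4](-c2cc(F)cc(F)c2)[n:1][s:6]1>>O=[C:3]=[O:2].Fc1cc(F)cc([C:4]#[N+:1][S-:6])c1`. As drawn, from left to right, this step is a loss of carbon dioxide from a 1,3,4-oxathiazol-2-one to a nitrile sulfide.

The reactant is a five-membered ring that bears a carbonyl oxygen and a difluorophenyl group. C3 carries the carbonyl oxygen and is bonded to O2 and S6, while C4 carries the aryl group and is bonded to O2 and N1. Two ring bonds break, C4-O2 and S6-C3. C3 leaves with O2 as carbon dioxide, and C4, N1 and S6 stay joined as the nitrile sulfide.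

What would the climb cost? The forecaster reasoned that the ring would have to give up a good deal of its delocalization before falling apart. It expected that loss to be costly in enthalpy, and it weighed that cost against the release of a very stable small molecule. The forecaster thought that the two fluorine atoms would pull electron density from the conjugated system ending at C4 and N1. It expected this pull to destabilize the positive end of the developing dipole and to nudge the barrier up a little.

Which bond should stretch the further? The forecaster judged S6-C3 to be the longer and weaker bond at the outset. It reasoned that this bond would lead to a sulfur end about to carry a formal negative charge. It expected S6-C3 to be stretched further at the transition state. The forecaster thought that the shorter and stronger C4-O2 would trail it.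

What shape should the saddle have? The forecaster pictured both bonds partly broken and the new multiple bonds partly formed. It concluded that the transition state would stand centrally along the path.

Now the height of the climb. What follows is free energy (harmonic, 1 M) at ωB97M-V/def2-TZVP on geometries from B3LYP-D3(BJ)/def2-SVP in the gas phase wherever nothing else is named, with each barrier counted from the minimum at the reactant end of the path. The calculation gives a barrier of 40.1 kcal/mol in free energy (harmonic, 1 M) above the minimum at the reactant end of the path at ωB97M-V/def2-TZVP//B3LYP-D3(BJ)/def2-SVP in the gas phase. The blind forecast of 31.0 kcal/mol for the barrier in free energy (harmonic, 1 M) above the minimum at the reactant end of the path at ωB97M-V/def2-TZVP//B3LYP-D3(BJ)/def2-SVP in the gas phase came out 9.1 kcal/mol too low. The step as a whole carries a reaction energy of 12.5 kcal/mol in free energy (harmonic, 1 M) between the minima at the two ends of the path at ωB97M-V/def2-TZVP//B3LYP-D3(BJ)/def2-SVP in the gas phase.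

The next question is the saddle point itself. The optimised structure has a single imaginary frequency of 423i cm-1, and the path runs in one stage. In that motion, C4-O2 makes up 58% of the stretching of the two breaking bonds in the imaginary mode, and S6-C3 makes up 42% of the stretching of the two breaking bonds in the imaginary mode. The ring starts from a C4-O2 distance of 1.36 Å at the reactant end of the path and reaches a C4-O2 distance of 2.03 Å at the transition state. The forecast of 1.85 Å for C4-O2 came out 0.18 Å too short. The other breaking bond starts from an S6-C3 distance of 1.80 Å at the reactant end of the path and reaches an S6-C3 distance of 2.23 Å at the transition state. The forecast of 2.35 Å for S6-C3 came out 0.12 Å too long, which counts as a hit.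

What do the departing atoms carry? The bond orders are of Wiberg's kind, in the IAO basis and the charges are IAO charges, at B3LYP-D3(BJ)/def2-SVP. At the carbon of the departing fragment the calculation places C3 with a charge of 0.37 e at the reactant end of the path and then C3 with a charge of 0.52 e at the transition state. Its partner oxygen has O2 with a charge of -0.29 e at the reactant end of the path and then O2 with a charge of -0.42 e at the transition state.

How far have the bonds come? The breaking bonds show C4-O2 with a bond order of 0.28 and S6-C3 with a bond order of 0.50. The two fragments themselves show C4-N1 with a bond order of 2.22 and C3-O2 with a bond order of 1.55. In terms of progress, C4-O2 stands at 73% of its change in bond order, and S6-C3 stands at 52% of its change in bond order. At the transition state, C4-O2 is further along than S6-C3. The blind forecast that S6-C3 would be stretched further, with C4-O2 trailing, does not hold. On average the two breaking bonds stand at 63% of their change in bond order at the transition state. The blind forecast that the transition state would be central does not hold: the transition state is late.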